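Look at the reactant, `C/[CH:1]=[CH:3]/[CH:6](C)[C:5](O)=[O:9]`, and read off what sits where. C1 and C3 are joined by a double bond; C1 carries a methyl group and the hydrogen H1. C3 is bonded to C6, which bears a methyl group of its own and the acid carbon C5. C5 carries a hydroxyl group and the carbonyl oxygen O9. What has to change to reach `C[C:1]#[CH:3]` and `C[CH:6]=[C:5](O)[OH:9]`? O9-H1 forms, H1-C1 breaks and C6-C3 breaks. In the drawn products C1 and C3 share a triple bond, C5 and C6 a double bond, and C5 and O9 a single one. Count the reacting atoms round, O9, C5, C6, C3, C1, H1, and you have a ring of six atoms at the transition state.

What would you expect before any number? The forecaster reasoned that both products are costly to make, an alkyne from an alkene and an ene-diol from an acid. It reasoned that the ring must hold a unit that is becoming linear. The forecaster thought that a vinylic hydrogen is given up unwillingly, so the barrier should be high. It expected a late transition state, with C6-C3 much stretched and H1 nearer to O9 than to C1. The forecaster judged that such an oxygen-hydrogen distance would mean a bond only partly made and such a carbon-carbon distance a bond largely broken, so it expected C6-C3 to be further along than O9-H1.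

The RGD1 data set reports no path followed from this saddle point at a DFT level; it assigned the saddle point to this reaction with a trained classifier. The saddle point and the energies are the set's: electronic energies at B3LYP-D3/TZVP in the gas phase, each side as the set optimised it, each molecule on its own. Ours, at B3LYP-D3(BJ)/def2-SVP on the set's geometries, are the bond orders (Wiberg, IAO basis) and the IAO charges.

How long are the three bonds? The optimised saddle point has lengths of 1.13 Å for O9-H1 and 1.50 Å for H1-C1 and 2.29 Å for C6-C3 at the transition state. On the new bond to oxygen: the forecast of 1.20 Å for O9-H1 came out 0.07 Å too long, which counts as a hit. For the carbon-carbon cleavage, the forecast of 2.20 Å for C6-C3 came out 0.09 Å too short, which counts as a hit. How far has each bond come? In shares of the change, O9-H1 has made 64% of its change in bond order, H1-C1 has made 68% of its change in bond order, and C6-C3 has made 68% of its change in bond order. For the two bonds to the hydrogen, H1-C1 and O9-H1 are about equally far along at the transition state. The blind forecast that C6-C3 would be further along than O9-H1 at the transition state stays open: the calculation does not settle it. Where does that place the whole picture? The saddle point is late.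

Now the energies. How high is the climb? The calculation finds a 76.8 kcal/mol barrier above the reactant. The blind forecast of 85.0 kcal/mol for the barrier came out 8.2 kcal/mol too high. Comparing the two sides, you get a reaction energy that comes to 61.6 kcal/mol. And the way back? It has a reverse barrier above the separate products that comes to 15.2 kcal/mol.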